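Question: what barrier and what reaction energy does the following step have at each level of theory applied to its structures, and what shift does each level bring against the level of the geometries?

The groups can be read off the step as drawn: `CO[C:6]1=[C:9](O[Si](C)(C)C)[CH2:1][S:8](=O)(=O)[CH2:2]1>>CO[C:6]([C:9](O[Si](C)(C)C)=[CH2:1])=[CH2:2].O=[S:8]=O`. The ring on the left has five members: S8, C1, C9, C6 and C2. S8 carries two oxygens, each drawn with a double bond, and its two ring neighbours are the methylene carbons C1 and C2. The substituents sit on the next ring atoms: C9, bonded to C1, carries the trimethylsilyloxy group, and C6, bonded to C2, carries the methoxy group. C6 and C9 share the carbon-carbon double bond of the ring.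

On the right the ring is gone. C1-S8 and C2-S8 break, and S8 leaves with its two oxygens as sulfur dioxide. The four carbons C1, C9, C6 and C2 remain as an open chain, with both groups on the inner carbons C9 and C6. As drawn, C1-C9 rises to a double bond, C6-C2 rises to a double bond, and C9-C6 drops to a single bond.

As drawn, from left to right, this step is a cheletropic loss of sulfur dioxide from a 3-sulfolene to a diene.

The saddle point and the minima on both sides were optimised at B3LYP-D3(BJ)/def2-SVP, and each other level here is a single point on those structures. How high does the saddle point stand above the reactant, and what is the reaction energy?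

What follows is electronic energy at B3LYP-D3(BJ)/def2-SVP in the gas phase wherever nothing else is named, with each barrier counted from the reactant at its lowest located minimum. For the saddle point the calculation arrives at a barrier in electronic energy above the reactant at its lowest located minimum at B3LYP-D3(BJ)/def2-SVP in the gas phase that comes to 15.9 kcal/mol. The overall step comes with a 3.9 kcal/mol reaction energy in electronic energy between the separate, relaxed molecules of the two sides at B3LYP-D3(BJ)/def2-SVP in the gas phase.

What happens when only the basis set changes? B3LYP-D3(BJ)/def2-TZVP is that case. The step now shows a barrier in electronic energy above the reactant at its lowest located minimum at B3LYP-D3(BJ)/def2-TZVP//B3LYP-D3(BJ)/def2-SVP in the gas phase that comes to 21.6 kcal/mol, alongside a 7.7 kcal/mol reaction energy in electronic energy between the separate, relaxed molecules of the two sides at B3LYP-D3(BJ)/def2-TZVP//B3LYP-D3(BJ)/def2-SVP in the gas phase. Going from B3LYP-D3(BJ)/def2-SVP to B3LYP-D3(BJ)/def2-TZVP//B3LYP-D3(BJ)/def2-SVP, in electronic energy in the gas phase, raises the barrier, counted from the reactant at its lowest located minimum, by 5.7 kcal/mol.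

Two other levels remain, each with a functional of its own. What does M06-2X/def2-TZVP give on the same basis set? The computed step has a barrier in electronic energy above the reactant at its lowest located minimum at M06-2X/def2-TZVP//B3LYP-D3(BJ)/def2-SVP in the gas phase that comes to 28.6 kcal/mol, alongside a 10.6 kcal/mol reaction energy in electronic energy between the separate, relaxed molecules of the two sides at M06-2X/def2-TZVP//B3LYP-D3(BJ)/def2-SVP in the gas phase. Going from B3LYP-D3(BJ)/def2-SVP to M06-2X/def2-TZVP//B3LYP-D3(BJ)/def2-SVP, in electronic energy in the gas phase, raises the barrier, counted from the reactant at its lowest located minimum, by 12.7 kcal/mol.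

With a third functional on the basis set of the optimisation, the step has a barrier in electronic energy above the reactant at its lowest located minimum at ωB97X-D/def2-SVP//B3LYP-D3(BJ)/def2-SVP in the gas phase that comes to 24.7 kcal/mol, alongside a 7.8 kcal/mol reaction energy in electronic energy between the separate, relaxed molecules of the two sides at ωB97X-D/def2-SVP//B3LYP-D3(BJ)/def2-SVP in the gas phase. Going from B3LYP-D3(BJ)/def2-SVP to ωB97X-D/def2-SVP//B3LYP-D3(BJ)/def2-SVP, in electronic energy in the gas phase, raises the barrier, counted from the reactant at its lowest located minimum, by 8.8 kcal/mol.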